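`[Cu:2]<-1(<-[CH:3](C/N=C2\SC(=O)C(=O)N2NC(c2ccncc2)=O)=[CH2:5]1)(<-[C:4]1N(C(C)=C(C)N1C)C)[B:1]1OCCO1`

Through this copper step the carbene stays on Cu2 by C4, the glycol ring stays on B1, and the side chain on C3 keeps its imino thiazolidinedione ring and its pyridine carbonyl hydrazide. `[Cu:2]<-1(<-[CH:3](C/N=C2\SC(=O)C(=O)N2NC(c2ccncc2)=O)=[CH2:5]1)(<-[C:4]1N(C(C)=C(C)N1C)C)[B:1]1OCCO1>>[Cu:2]([C@H:3]([CH2:5][B:1]1OCCO1)C/N=C1/N(C(=O)C(S1)=O)NC(c1ccncc1)=O)<-[C:4]1N(C)C(=C(N1C)C)C`

In kind, the step is an insertion of an alkene into a copper-boron bond that leaves copper on the inner carbon. The alkene C3-C5 sits side-on on Cu2 at the start. As drawn, C5-B1 forms, and Cu2-B1 and Cu2-C5 break. The ligands on Cu2 at the start include a tetramethyl imidazolylidene carbene and a boryl group. The neural network potential OrbMol v2 provided the coordinates and energies; OrbMol v2 imitates ωB97M-V/def2-TZVPD, and a small network trained at this level on similar steps corrected both geometries and energies. The complex was computed as a singlet throughout.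

The forecaster saw the drawing, the kind of step, the method and a note on the starting form, but no number. The forecaster reasoned that the alkene already sat on copper at the start, leaving the barrier to cover only the shift of the boryl group onto C5, with no ligand capture in it. It judged the migration easy, as the empty p orbital on B1 could accept electron density from the held alkene, while the ring oxygens weakened that acceptor role only moderately and the ring added little bulk. It took the carbene at C4 for a strong, compact donor that remained a spectator, pushing electron density toward the boryl group and favouring a two-coordinate linear product. It expected boron at the unhindered end and copper on C3, where the electron-withdrawing imino-methylene substituent helped the developing carbanion-like carbon-copper bond, against a small steric penalty from the secondary position. It reasoned that trading a weak side-on hold and a copper-boron bond for strong carbon-boron and copper-carbon sigma bonds, with relief of the crowded triangle, made the step strongly downhill. It also judged the saddle point early and four-centred, with the copper-boron bond only modestly stretched.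

Gas-phase electronic energy is meant, counted from the first minimum. The step passes over a saddle point 8.3 kcal/mol above the start. The barrier is that of one initial conformer. For the barrier the forecast came to 11.0 kcal/mol, 2.7 kcal/mol too high. Counted from the start, the final form is 26.4 kcal/mol lower. From that final form the step faces a barrier that comes to 34.7 kcal/mol for the way back. The guess for the end minus the start, -24.0 kcal/mol, was 2.4 kcal/mol too high.

In the final form Cu2 holds C3 and C4, and B1 sits on C5. After the step C5-B1 comes to 1.56 Å. Before the step Cu2-B1 is 2.04 Å, at the saddle point 2.05 Å. The guess for Cu2-B1 at the saddle, 2.17 Å, lay 0.12 Å too long. Before the step Cu2-C5 is 1.99 Å, at the transition state 1.99 Å, after the step 2.95 Å. At the transition state C3-C5 stands at 1.49 Å; it is 1.40 Å before the step and 1.55 Å after the step. Cu2-C3 measures 2.01 Å in the transition structure, against 2.07 Å before the step and 1.97 Å after the step. Cu2-C4 goes from 1.96 Å before the step to 1.91 Å in the transition structure and to 1.94 Å after the step. The saddle-point length of C5-B1 is left out, as the method fixes it less well. The direction of addition was fixed by the drawing and not chosen by the calculation, and the direction that puts Cu2 on C5 is not covered here. No other reactive group of the molecule was examined.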